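`[Cu:5]<-1(<-[CH:3](=[CH2:1]1)COc1cc(c(F)cc1Cl)-n1nc(C)n(c1=O)C(F)F)(<-[C:2]1N(C(C)C)C=CN1C(C)C)[B:4]1OCCO1`

My organic partner is an allyl aryl ether, and its alkene sits on Cu5 side-on through C3 and C1. The aryl ring at the end of the arm on C3 carries chlorine, fluorine and a triazolone with its difluoromethyl group. Here is the step: `[Cu:5]<-1(<-[CH:3](=[CH2:1]1)COc1cc(c(F)cc1Cl)-n1nc(C)n(c1=O)C(F)F)(<-[C:2]1N(C(C)C)C=CN1C(C)C)[B:4]1OCCO1>>[Cu:5](<-[C:2]1N(C=CN1C(C)C)C(C)C)[C@@H:3](COc1c(Cl)cc(F)c(c1)-n1c(=O)n(c(n1)C)C(F)F)[CH2:1][B:4]1OCCO1`. An arrow shows a ligand atom that lends electrons to the metal, and neighbouring carbons with arrows are held side-on as one unit. What sits on the metal? The ligands of Cu5 at the start include a diisopropyl imidazolylidene carbene and a boryl group. B4 carries a ring closed through its oxygens. What happens here? The step is the shift of a boryl group from copper to the end carbon of a bound alkene. In the drawing C1-B4 forms, and Cu5-B4 and Cu5-C1 break. C3 keeps Cu5 and the aryloxymethyl arm. OrbMol v2 (a neural network potential) yielded the energies and coordinates; OrbMol v2 was fitted to ωB97M-V/def2-TZVPD, and a small network trained at this level on like steps corrected energies and geometries alike. The complex was computed as a singlet throughout. This is a single step of the cycle, from a complex taken as formed. The direction of addition was fixed by the drawing and not chosen by the calculation, and the direction that puts Cu5 on C1 is not told here. No other reactive group of the molecule was tried.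

The forecaster had the drawing, the kind of step, the method and a note on the starting form, and no number. The forecaster reasoned that the boryl group on copper gave plenty of electrons yet kept an empty orbital on B4, which C1 could attack while density from the Cu5-B4 bond flowed toward C3. It judged C1 the unhindered end, so boron went there, and expected copper to stay on C3, whose aryloxymethyl arm would ease the new carbon-copper bond a little. It took the carbene for a spectator, its isopropyl groups giving only modest crowding, and reasoned that the ring oxygens on boron tempered its acidity at little steric cost. It expected a modest barrier, as some of the alkene's hold on copper had to be given up from the bound complex. It judged the step strongly downhill, trading a copper-boron bond and an alkene pi bond for a strong carbon-boron bond and a copper-carbon sigma bond. It expected an early to moderately early saddle, with boron still held by copper as it began bonding to C1.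

I read the path next. Gas-phase electronic energy is meant, counted from the starting minimum. How tall is the step? The path takes a climb of 10.2 kcal/mol to the saddle point. A single starting conformer underlies the barrier. For the barrier the forecast came to 11.0 kcal/mol, 0.8 kcal/mol too high. Zero-point energy is left out of the electronic energies. And the other end? The end lies 21.0 kcal/mol below the start. I note 31.2 kcal/mol for the reverse step. For end minus start the forecast came to -25.0 kcal/mol, 4.0 kcal/mol too low.

On to the lengths. What does the copper-boron bond do on the way up? Cu5-B4 is 2.04 Å in the starting form and 2.05 Å at the top of the barrier. The guess of 2.15 Å for Cu5-B4 at the saddle ended up 0.10 Å too long. And the hold on C1? Cu5-C1 moves from 2.02 Å through 1.97 Å at the top of the barrier to 2.93 Å. The alkene bond comes next. At the top of the barrier C3-C1 comes to 1.48 Å; it is 1.39 Å in the starting form and 1.56 Å in the final form. I check Cu5 with its other partners. Cu5-C3 passes from 2.07 Å in the starting form to 2.02 Å at the top of the barrier and to 1.96 Å in the final form. Cu5-C2 is 1.96 Å in the starting form, 1.90 Å at the top of the barrier and 1.93 Å in the final form. The new bond comes last. C1-B4 is 1.56 Å in the final form. The saddle-point length of C1-B4 is left out, as the method fixes it less well.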